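Bonds to make and break in `[H]/N=C(/C)[CH2:6][N+:3]#[C-:8]>>[H]/N=C(/C)[CH2:6][C:8]#[N:3]`: C6-C8 forms, C6-N3 breaks. In this step a carbon-carbon bond forms and a carbon-nitrogen bond breaks; the steps of its class, steps that start from one molecule, taken from a public data set and computed anew, all share this pattern of bonds between the same elements. In the steps of one class the same bonds change and the same ones share an atom; the members have at most 10 non-hydrogen atoms. The reactant is an open-chain isocyanide with six non-hydrogen atoms and no ring. Its methylene carbon, C6, carries two hydrogens and has two heavy neighbours: the carbon of an imine on one side and N3 on the other. That imine carbon also bears a methyl group, and the imine nitrogen bears one hydrogen. N3 is the isocyanide nitrogen, drawn with a formal positive charge and a triple bond to C8. C8 is the terminal carbon, drawn with a formal negative charge, and its only neighbour is N3. The isocyanide group therefore hangs from C6 by its nitrogen end, and C8 is the atom at the far end of the group, one bond from N3 and two bonds from C6. The product is a nitrile, an isomer of the reactant. The new C6-C8 bond ties the methylene carbon to the carbon of a cyano group, C8 now bears C6 and the triple bond to N3, and N3 is a terminal nitrogen. Neither C8 nor N3 carries a formal charge in the product. Electronic energies in the gas phase, barriers from the minimum at the reactant end of the path; both levels on geometries from B3LYP-D3(BJ)/def2-SVP. This step's barrier reads 38.4 kcal/mol at M06-2X/def2-TZVP and 37.3 kcal/mol at ωB97M-V/def2-TZVP, a move by -1.1 kcal/mol. Its class, 155 steps computed alike, has a median of -0.4 kcal/mol for that change, with eight of ten from -1.3 kcal/mol to +1.2 kcal/mol: this step lies inside that span. The class's median move is small, -0.4 kcal/mol, so it is the allowance that counts; for a next step of this class computed alike, add the class's median to its barrier at M06-2X/def2-TZVP and allow 1.6 kcal/mol either way for the barrier at ωB97M-V/def2-TZVP: the sum lay that near in eight of ten or more of the steps counted. Left as it stands, this step's 38.4 kcal/mol at M06-2X/def2-TZVP lies 1.1 kcal/mol from its barrier at ωB97M-V/def2-TZVP; the class's median added gives a sum of 38.0 kcal/mol, 0.7 kcal/mol away: within the allowance. This step is itself among the 155 steps counted.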